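In `C=[CH:6][CH:2]=O.N[CH:5]=[O:7]>>C=[CH:6][C@H:5](N)[O:7][CH:2]=O`, acrolein carries its aldehyde group at C2 and its vinyl group right next to it, with C6 as the vinyl carbon bonded to C2, while formamide carries an amino group on C5, the carbon double-bonded to O7. A class here gathers steps in which the same bonds change; in this step a carbon-carbon bond forms, a carbon-oxygen bond forms, a carbon-carbon bond breaks and a carbon-oxygen double bond becomes a single bond; its fellow members are steps that start from two molecules, from a public data set, recomputed here. The class takes in which changing bonds share an atom and leaves out all else in a structure; in size the members go up to 10 non-hydrogen atoms. Each of C2, C5 and C6 bears one hydrogen as drawn; C2 also bears the aldehyde oxygen, and C6 is double-bonded to a terminal methylene. C5-C6 forms, which hands the vinyl group from the aldehyde carbon to the formamide carbon. O7-C2 forms in the same step. C2-C6 breaks, and C5-O7 drops to a single bond. At the saddle point the reacting atoms C5, C6, C2 and O7 form a ring of four atoms. The product is a formate ester. C5 now bears four different groups, the vinyl group, the amino group, a hydrogen and O7, and it is drawn as a stereocentre. O7 now links C5 to C2, and C2 is the formyl carbon of the ester. On geometries from B3LYP-D3(BJ)/def2-SVP throughout: electronic energies in the gas phase, with barriers from the separated molecules. The barrier of this step: 60.7 kcal/mol at B3LYP-D3(BJ)/def2-SVP; 63.5 kcal/mol at ωB97M-V/def2-TZVP; the move, +2.8 kcal/mol. Over 73 steps of the class, computed alike, that change has a median of +3.8 kcal/mol; its middle eight tenths run from +2.1 kcal/mol to +5.8 kcal/mol: this step lies inside that span. Take the barrier at B3LYP-D3(BJ)/def2-SVP of a next step computed alike and add the median of its class; the barrier at ωB97M-V/def2-TZVP should lie within 2.0 kcal/mol of that: in the class itself that held for eight of ten or more of the steps. If nothing is added, this step's barrier at B3LYP-D3(BJ)/def2-SVP is 2.8 kcal/mol off the one at ωB97M-V/def2-TZVP; the class's median added gives a sum of 64.5 kcal/mol, 1.0 kcal/mol away: within the allowance. The 73 steps counted include this step.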